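Which silicon-carbon bond is further along at the saddle point of this step, the one that breaks or the one that forms?

The step as drawn is `O=[N+]([O-])c1ccc(/[CH:4]=[CH:8]\[CH2:5][SiH3:2])cc1>>O=[N+]([O-])c1ccc([C@@H:4]([CH:8]=[CH2:5])[SiH3:2])cc1`.

The step drawn here, read from left to right, is a 1,3-silyl shift of an allylsilane.

On the left, Si2 carries three hydrogens and sits on C5, a methylene carbon. C5 is bonded to C8, and C8 is double-bonded to C4, which bears a benzene ring with a nitro group para to the chain. On the right, Si2 sits on C4, a stereocentre that holds the ring, one hydrogen and C8, and the double bond lies between C8 and the end carbon C5. Si2-C4 forms and Si2-C5 breaks. C5-C8 rises to a double bond and C8-C4 drops to a single bond.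

Where does the silicon stand between the two ends of the chain at the saddle point? Si2-C4 at the transition state, 2.41 Å, and Si2-C5, 2.44 Å, are about the same. The path starts with Si2-C5 measuring 1.91 Å at the reactant end of the path and closes with Si2-C4 measuring 1.92 Å at the product end of the path.

Does the motion across the saddle point belong to one of these bonds alone? The optimised structure has a single imaginary frequency of 299i cm-1. Of the stretching of the two forming and breaking bonds in the imaginary mode, Si2-C4 makes up 47%.

How far has each bond come in electronic terms? Charges are IAO charges and bond orders are Wiberg bond orders in the IAO basis, at B3LYP-D3(BJ)/def2-SVP. The saddle point has a bond order of 0.21 for Si2-C4 at the transition state and a bond order of 0.20 for Si2-C5. Si2-C4 has made 22% of its change in bond order, while Si2-C5 has made 78% of its change in bond order. Along the path Si2-C4 lags behind Si2-C5, with a synchronicity of 0.43 at the transition state.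

What has happened in the carbon chain between the two ends? The same structure has a bond order of 1.32 for C5-C8 at the transition state and a bond order of 1.20 for C8-C4.

Where does this point lie between reactant and product? The two forming and breaking bonds have made 50% of their change in bond order on average, and this is a central transition state. The path has a single stage.

How does charge shift while the silicon is in transit? The migrating atom carries 0.64 e on Si2 at the reactant end of the path and 0.74 e on Si2 at the transition state. The carbon it leaves has -0.51 e on C5 at the reactant end of the path and -0.39 e on C5 at the transition state. The carbon it reaches, next to the ring, has -0.17 e on C4 at the reactant end of the path and -0.26 e on C4 at the transition state.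

Two questions remain: how high is the climb, and where does the step end? The level is ωB97X-D/def2-SVP//B3LYP-D3(BJ)/def2-SVP in the gas phase and the energies are given in electronic energy, unless something else is named; a barrier is counted from the minimum at the reactant end of the path. The climb to this saddle point comes out as a 49.0 kcal/mol barrier in electronic energy above the minimum at the reactant end of the path at ωB97X-D/def2-SVP//B3LYP-D3(BJ)/def2-SVP in the gas phase. The step closes with a reaction energy in electronic energy between the minima at the two ends of the path at ωB97X-D/def2-SVP//B3LYP-D3(BJ)/def2-SVP in the gas phase that comes to 3.7 kcal/mol.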